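The hydrogen member: `[CH:9]#[N+:7][S-:5].C[C:6]#[C:1]C>>C[c:6]1[cH:9][n:7][s:5][c:1]1C`

The phenyl member: `c1ccc([C:9]#[N+:7][S-:5])cc1.C[C:6]#[C:1]C>>C[c:6]1[c:9](-c2ccccc2)[n:7][s:5][c:1]1C`

Each of the two reactions drawn here, read from left to right, is a 1,3-dipolar cycloaddition of a nitrile sulfide to an alkyne.

Same in both: the alkyne, with C6 and C1 joined by a triple bond and a methyl group on each of these carbons. Same again: the three-atom chain of the nitrile sulfide, C9 triple-bonded to N7 and N7 singly bonded to S5, with the formal plus on N7 and the formal minus on S5. The ends of that chain, C9 and S5, are the atoms that bond to the alkyne. Two bonds form in each reaction: C9-C6 and S5-C1. Nothing breaks in either drawing. C9-N7 and C6-C1, each drawn triple on the left, stand on the right as bonds of the new ring. The product ring has five atoms. Going round it: S5, N7, C9, C6, C1. One thing differs, the group on C9: a hydrogen atom in the hydrogen member, a phenyl ring in the phenyl member. The varied group sits directly on a reacting atom, one that gains a bond. Both products are isothiazoles with methyl groups on C1 and C6: the hydrogen member keeps its hydrogen on C9, and the phenyl member keeps its phenyl ring there.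

The barriers are told in electronic energy, all of them at B3LYP-D3(BJ)/def2-SVP; the zero of both barriers is the separated molecules; each structure is the one optimised in the gas phase, and the solvent model is laid on it by a single point; at 1.0 kcal/mol or less a gap counts as too close to call.

In the gas phase the calculation gives 9.5 kcal/mol for the hydrogen member and 11.5 kcal/mol for the phenyl member: the hydrogen member has the lower one, by 2.0 kcal/mol.

In a conductor-like polarizable continuum model of acetonitrile, the hydrogen member has a barrier of 11.8 kcal/mol and the phenyl member one of 13.9 kcal/mol; the gap is 2.1 kcal/mol, and the lower barrier is the hydrogen member's.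

Between the gas phase and the conductor-like model of acetonitrile the two barriers move by +2.3 kcal/mol (the hydrogen member) and +2.4 kcal/mol (the phenyl member): the gap (the phenyl member's barrier less the hydrogen member's) goes from +2.0 kcal/mol to +2.1 kcal/mol and so moves by 0.1 kcal/mol.

Over 312 counted pairs, made of 247 reactions of this class, 2.4 kcal/mol is the median size of a barrier's move and 0.2 kcal/mol that of a gap's; eight of ten gaps move by 0.6 kcal/mol or less; 99 of the pairs have a gap that is called in the gas phase: in the conductor-like model of acetonitrile the order is kept in 75 of these, turned round in none and too close to call in 24; the count holds this pair too.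

Where a further pair of the class comes in, the gap in the conductor-like model of acetonitrile is estimated as the gap in the gas phase, plus or minus 0.6 kcal/mol in eight cases of ten; against a gap's 0.2 kcal/mol, a barrier's own median move is 2.4 kcal/mol: twice as much or more; these numbers leave aside how near the continuum model comes to the truth.

Here the gap moves by 0.1 kcal/mol and so lies within the 0.6 kcal/mol that eight of ten keep; the hydrogen member has the lower barrier in the gas phase and in the conductor-like model of acetonitrile alike: the order holds.

How often such an estimate holds was counted on some computed cases of the class; for further cases it may hold less often.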